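As drawn in `[H]/[N:9]=[CH:2]/[C:1](N)=O>>[H]/[C-:2]=[NH+:9]/[C:1](N)=O`, N9 and C2 each bear one hydrogen, and C1 is the carbonyl carbon of a primary amide group, with its oxygen and its amino group on it. In this step a carbon-nitrogen bond forms and a carbon-carbon bond breaks; the steps of its class, steps that start from one molecule, taken from two public data sets and computed anew, all share this pattern of bonds between the same elements. The class takes in which changing bonds share an atom and leaves out all else in a structure; in size the members go up to 10 non-hydrogen atoms. The reactant is iminoacetamide, an open chain in which an imine unit is joined through its carbon to an amide carbonyl. The molecule holds no ring, and the drawing shows no formal charge on any atom. N9 and C2 are joined by a double bond, and C2 links N9 to C1, which places N9 one atom away from C1. The single bond between the imine carbon and the amide carbon is the one that is lost: C1-C2 breaks. The new bond, C1-N9, forms between the amide carbon and the imine nitrogen. Both changing bonds share C1, and the carbamoyl group as a unit passes from C2 to the neighbouring N9. In the product, N9 bears C1, its hydrogen and a formal positive charge, while C2, left with N9 as its only heavy neighbour, bears its hydrogen and a formal negative charge. Gas phase, electronic energies, barriers from the minimum at the reactant end of the path; the geometries come from B3LYP-D3(BJ)/def2-SVP. 77.2 kcal/mol at B3LYP/def2-SVP, 77.5 kcal/mol at B3LYP-D3(BJ)/def2-SVP: this step's barrier moves by +0.3 kcal/mol between the two. Eight of ten of the 297 steps of its class computed alike show a move between -1.0 kcal/mol and +0.4 kcal/mol, with a median of -0.3 kcal/mol: this step lies inside that span. A small median move, -0.3 kcal/mol: the allowance is what to mind; for a next step computed alike expect the barrier at B3LYP-D3(BJ)/def2-SVP within 0.7 kcal/mol of its barrier at B3LYP/def2-SVP plus the class's median: the sum lay that near in eight of ten or more of the steps counted. Taken as it is, this step's barrier at B3LYP/def2-SVP misses the one at B3LYP-D3(BJ)/def2-SVP by 0.3 kcal/mol; with the median added the sum reads 76.9 kcal/mol and misses by 0.6 kcal/mol: within the allowance; here the barrier at B3LYP/def2-SVP taken as it is lies nearer than the sum. This step belongs to the 297 steps counted.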